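`C=C/[CH:5]=[N+:3](/C)[O-:7].CO[C:4]#[CH:9]>>C=C[C@H:5]1[N:3](C)[O:7][C:4](OC)=[CH:9]1`

`C=C/[CH:5]=[N+:3](/C)[O-:7].C1CC1[C:4]#[CH:9]>>C=C[C@H:5]1[N:3](C)[O:7][C:4](C2CC2)=[CH:9]1`

The two reactions drawn here belong to one class: read from left to right, each is a 1,3-dipolar cycloaddition of a nitrone to an alkyne.

One group separates the two structures: the methoxy member carries a methoxy group on C4 of the alkyne, bound through its oxygen, and the cyclopropyl member carries a cyclopropyl group on C4, bound through a ring carbon. C4 is itself a reacting atom, one that gains a bond to O7. The other alkyne carbon, C9, bears a hydrogen. The nitrone is the same in both members: C5 is double-bonded to N3 and bears a vinyl group and a hydrogen, while N3 bears a methyl group and the formal positive charge, and O7 on N3 bears the formal negative charge. Two bonds form, C5-C9 and O7-C4, and none breaks as drawn. C5-N3 drops to a single bond, and the C9-C4 triple bond becomes a double bond. Each product is a neutral dihydroisoxazole, a five-membered ring of C5, N3, O7, C4 and C9. In that ring C5 is a stereocentre bearing the vinyl group, N3 keeps its methyl group, and C4 holds the methoxy group in the methoxy member and the cyclopropyl group in the cyclopropyl member.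

One set of geometries, from B3LYP-D3(BJ)/def2-SVP, serves both levels; the zero of both barriers is the separated molecules; two barriers that lie 1.0 kcal/mol or less apart count as too close to call; all barriers here are electronic energies in the gas phase.

For the methoxy member the barrier at B3LYP-D3(BJ)/def2-SVP is 8.8 kcal/mol, for the cyclopropyl member it is 11.4 kcal/mol: the methoxy member has the lower barrier, by 2.6 kcal/mol.

At ωB97M-V/def2-TZVP the calculation gives 13.0 kcal/mol for the methoxy member and 14.9 kcal/mol for the cyclopropyl member: the two lie 1.9 kcal/mol apart, and the methoxy member has the lower barrier.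

Set against B3LYP-D3(BJ)/def2-SVP, ωB97M-V/def2-TZVP moves the methoxy member's barrier by +4.2 kcal/mol and the cyclopropyl member's by +3.5 kcal/mol; taken as the cyclopropyl member's barrier less the methoxy member's, the gap is +2.6 kcal/mol at B3LYP-D3(BJ)/def2-SVP and +1.9 kcal/mol at ωB97M-V/def2-TZVP, a move of 0.7 kcal/mol.

Across 430 counted pairs of 410 reactions in this class, the same change of level moves a barrier by 4.8 kcal/mol in the median and a pair's gap by 0.5 kcal/mol, sizes without sign; eight of ten gaps move by 0.9 kcal/mol or less; the order that is called at B3LYP-D3(BJ)/def2-SVP, in 282 pairs, stands at ωB97M-V/def2-TZVP in 232, is turned round in 1 and is too close to call in 49; this pair is one of those counted.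

As for a further pair of this class, take the gap at B3LYP-D3(BJ)/def2-SVP as the estimate of the gap at ωB97M-V/def2-TZVP, usually to within 0.9 kcal/mol; the barriers themselves move at least twice as far: 4.8 kcal/mol in the median against 0.5 kcal/mol; these numbers are on the change of level alone, not on how true either level is.

With 0.7 kcal/mol, the move of this pair's gap lies within the allowance of 0.9 kcal/mol; the pair's order holds: the methoxy member has the lower barrier at B3LYP-D3(BJ)/def2-SVP and at ωB97M-V/def2-TZVP.

How often such an estimate holds was counted on some computed cases of the class; for further cases it may hold less often.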